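The bonds to make and break come straight from the drawing, `C[CH:4]([CH3:5])[S@@:2](C)=[N:7]C(=O)c1ccccc1>>C[CH:4]=[CH2:5].C[S:2][NH:7]C(=O)c1ccccc1`: H5-N7 forms, H5-C5 breaks and C4-S2 breaks. The step drawn here, read from left to right, is a syn elimination of a sulfilimine over five centres, the nitrogen taking the beta hydrogen, giving an alkene and a sulfenamide. The starting material, `C[CH:4]([CH3:5])[S@@:2](C)=[N:7]C(=O)c1ccccc1`, is built round sulfur and is drawn with no formal charges. S2 carries three groups: a methyl group, the isopropyl group through C4, and N7 through a double bond. S2 is a stereocentre, with its configuration given in the drawing. N7 bears no hydrogen in this molecule; its other substituent is a benzoyl group, joined through the carbonyl carbon. C4 bears one hydrogen and a methyl group, besides C5. C5 is a methyl carbon too, and H5 is one of its three hydrogens, the beta hydrogen when counted from S2. Two molecules come out of the step. In propene, `[CH2:5]=[CH:4]C`, C5-C4 rises to a double bond, and C5 now has two hydrogens. In the sulfenamide, `C[S:2][NH:7]C(=O)c1ccccc1`, N7 now bears the former H5 and the benzoyl group, S2 bears the methyl group and N7, and the sulfur-nitrogen link is drawn single. B3LYP-D3(BJ)/def2-SVP for energies, geometries and harmonic frequencies alike, an ideal gas at 298.15 K and 1 atm; in this class one molecule passes through the saddle point, and barriers count from the reactant at its lowest located minimum. Zero-point energy, thermal enthalpy and entropy all change on the way up; the first two changes, and minus the temperature times the third, make the electronic barrier a free energy of activation. The electronic barrier of this step, 24.9 kcal/mol, becomes 20.1 kcal/mol in free energy: the correction amounts to -4.8 kcal/mol. -0.7 kcal/mol is the entropy term by itself: translation and nearly all rotation of the single molecule carry through to the saddle point unchanged. Four in five corrections among 95 counted steps of this class fall between -4.2 kcal/mol and -3.1 kcal/mol; the median is -3.6 kcal/mol; the step told here lies under that range. With only the electronic barrier of a further step in hand: take off 3.6 kcal/mol, keep 0.6 kcal/mol as margin; at least four of five counted steps lay inside. The rule's answer for this step is 21.3 kcal/mol, the calculated barrier 20.1 kcal/mol; they part by 1.2 kcal/mol: outside the margin. On the same geometries the more reliable ωB97M-V/def2-TZVP gives this step an electronic barrier of 35.1 kcal/mol.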